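Notes to self on one cycloaddition, starting from the drawings. The diene `[CH2:2]=[CH:6][C:3](=[CH2:5])F` carries a fluorine on the inner carbon C3; its two ends, C2 and C5, are plain methylene carbons, and C6 bears only hydrogen. The partner `O=C1[CH:7]=[CH:9]C(=O)N1C1CC1` is a five-membered imide ring. Its reacting carbons C7 and C9 each sit next to a carbonyl group, and the nitrogen carries a cyclopropyl ring, away from the reacting atoms. The bonds C2-C7 and C5-C9 form. C6-C3 rises to a double bond, while C2-C6, C3-C5 and C7-C9 each drop to a single bond. The reacting atoms make a ring of six at the transition state, in the endo shape, and the product is `O=C1[C@H]2CC(F)=CC[C@H]2C(=O)N1C1CC1`.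

What would one expect without a computer? The forecaster reasoned that the two carbonyl groups pull electron density out of the imide double bond, so that it should take up the diene readily. The cyclopropyl group was expected to do next to nothing electronically. To the forecaster the fluorine was a mixed actor, and its inductive pull and lone-pair donation were expected to cancel roughly. The forecaster concluded that the barrier should lie close to that of unsubstituted butadiene with a maleimide. For the reaction energy, the forecaster argued that trading two pi bonds for two sigma bonds should release much energy. It reasoned that relief in the imide ring would add to this, but that lost conjugation and eclipsing in the new cyclohexene would offset part of it.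

Convention for everything below: barriers are counted from the separated molecules; unless something else is named they are given in electronic energy, in the gas phase, at ωB97M-V/def2-TZVP//B3LYP-D3(BJ)/def2-SVP. For this saddle point the calculation gives a barrier of 13.1 kcal/mol in electronic energy above the separated molecules at ωB97M-V/def2-TZVP//B3LYP-D3(BJ)/def2-SVP in the gas phase. The blind forecast of 14.5 kcal/mol for the barrier in electronic energy above the separated molecules at ωB97M-V/def2-TZVP//B3LYP-D3(BJ)/def2-SVP in the gas phase came out 1.4 kcal/mol too high, which counts as a hit. Across the whole step there is a -50.2 kcal/mol reaction energy in electronic energy between the separate, relaxed molecules of the two sides at ωB97M-V/def2-TZVP//B3LYP-D3(BJ)/def2-SVP in the gas phase. On that energy, the blind forecast of -37.0 kcal/mol for the reaction energy in electronic energy between the separate, relaxed molecules of the two sides at ωB97M-V/def2-TZVP//B3LYP-D3(BJ)/def2-SVP in the gas phase came out 13.2 kcal/mol too high.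

Now the same saddle point in other kinds of energy. With zero-point energy included, I get a barrier of 14.6 kcal/mol in electronic energy with zero-point energy above the separated molecules at ωB97M-V/def2-TZVP//B3LYP-D3(BJ)/def2-SVP in the gas phase. The enthalpy of activation is the difference in enthalpy between the saddle point and the starting molecules, meaning electronic energy plus zero-point and thermal terms. Here that is a barrier of 13.9 kcal/mol in enthalpy above the separated molecules at ωB97M-V/def2-TZVP//B3LYP-D3(BJ)/def2-SVP in the gas phase. The next kind is the free energy, and going from electronic energy to free energy (harmonic, 1 atm) at B3LYP-D3(BJ)/def2-SVP in the gas phase raises the barrier, counted from the separated molecules, by 15.1 kcal/mol. That leaves a barrier of 28.2 kcal/mol in free energy (harmonic, 1 atm) above the separated molecules at ωB97M-V/def2-TZVP//B3LYP-D3(BJ)/def2-SVP in the gas phase. Treating the low modes differently yields a barrier of 28.8 kcal/mol in free energy (low modes after Grimme, 1 atm) above the separated molecules at ωB97M-V/def2-TZVP//B3LYP-D3(BJ)/def2-SVP in the gas phase. Changing the standard state as well, the number to quote is a barrier of 26.9 kcal/mol in free energy (low modes after Grimme, 1 M) above the separated molecules at ωB97M-V/def2-TZVP//B3LYP-D3(BJ)/def2-SVP in the gas phase.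

Finally the level of theory, with the geometries kept fixed: on the geometries optimised at B3LYP-D3(BJ)/def2-SVP, the saddle point's and those of the minima on both sides, the barrier in electronic energy above the separated molecules in the gas phase comes to 5.6 kcal/mol at B3LYP-D3(BJ)/def2-SVP, 5.3 kcal/mol at B3LYP-D3(BJ)/6-31G(d), 4.1 kcal/mol at PBE0-D3(BJ)/def2-SVP, 12.9 kcal/mol at ωB97X-D/6-311+G(d,p) and 13.1 kcal/mol at ωB97M-V/def2-TZVP. Against the geometry's own level, set against B3LYP-D3(BJ)/def2-SVP, PBE0-D3(BJ)/def2-SVP//B3LYP-D3(BJ)/def2-SVP lowers the barrier, counted from the separated molecules, by 1.6 kcal/mol, both in electronic energy in the gas phase. And set against B3LYP-D3(BJ)/def2-SVP, ωB97X-D/6-311+G(d,p)//B3LYP-D3(BJ)/def2-SVP raises the barrier, counted from the separated molecules, by 7.3 kcal/mol, both in electronic energy in the gas phase.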